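Start with what is drawn. In `CCO[C:9]([N:3](C)[CH2:1][CH:5]=[CH2:2])=[CH2:7]` the carbon C9 carries three things: an ethoxy group, the terminal methylene C7 through a double bond, and the nitrogen N3. N3 in turn bears a methyl group and an allyl chain, attached through C1 and running on through C5 to the terminal methylene C2. To reach `CCO/[C:9](=[N:3]/C)[CH2:7][CH2:2][CH:5]=[CH2:1]`, C7-C2 forms and N3-C1 breaks. C9-N3 rises to a double bond and C7-C9 drops to a single bond. In the allyl part C1-C5 rises to a double bond and C5-C2 drops to a single bond. At the transition state the six reacting atoms make a ring, and its shape here is a boat.

The forecaster reasoned that the oxygen and nitrogen on C9 should push electron density onto C7 and ease the making of the new carbon-carbon bond. It reasoned that a boat would cost extra through eclipsing across the ring, so the barrier should lie above that of a chair. For the energy balance the forecaster argued that trading a carbon-nitrogen single bond for a carbon-carbon single bond should pay, and that the new double bond to nitrogen next to oxygen should pay as well.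

A word on conventions: unless something else is named, an energy here is an electronic energy at ωB97M-V/def2-TZVP on geometries from B3LYP-D3(BJ)/def2-SVP in the gas phase, and a barrier is counted from the reactant at its lowest located minimum. For this boat saddle point the result is a 41.5 kcal/mol barrier in electronic energy above the reactant at its lowest located minimum at ωB97M-V/def2-TZVP//B3LYP-D3(BJ)/def2-SVP in the gas phase. On the height of the climb, the blind forecast of 32.0 kcal/mol for the barrier in electronic energy above the reactant at its lowest located minimum at ωB97M-V/def2-TZVP//B3LYP-D3(BJ)/def2-SVP in the gas phase was 9.5 kcal/mol too low. The two sides of the reaction are separated by a reaction energy of -15.1 kcal/mol in electronic energy between the separate, relaxed molecules of the two sides at ωB97M-V/def2-TZVP//B3LYP-D3(BJ)/def2-SVP in the gas phase. The blind forecast of -18.0 kcal/mol for the reaction energy in electronic energy between the separate, relaxed molecules of the two sides at ωB97M-V/def2-TZVP//B3LYP-D3(BJ)/def2-SVP in the gas phase was 2.9 kcal/mol too low.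

Now the same saddle point in other kinds of energy. Going from electronic energy to electronic energy with zero-point energy at B3LYP-D3(BJ)/def2-SVP in the gas phase lowers the barrier, counted from the reactant at its lowest located minimum, by 1.3 kcal/mol. Next, going from electronic energy to enthalpy at B3LYP-D3(BJ)/def2-SVP in the gas phase lowers the barrier, counted from the reactant at its lowest located minimum, by 1.9 kcal/mol. With the thermal terms included, the calculation has a 42.1 kcal/mol barrier in free energy (harmonic, 1 atm) above the reactant at its lowest located minimum at ωB97M-V/def2-TZVP//B3LYP-D3(BJ)/def2-SVP in the gas phase. Treating the soft vibrations differently leads to a 41.3 kcal/mol barrier in free energy (low modes after Grimme, 1 atm) above the reactant at its lowest located minimum at ωB97M-V/def2-TZVP//B3LYP-D3(BJ)/def2-SVP in the gas phase. The standard state of a free energy for dissolved species is a fixed reference concentration of one mole per litre, used in place of the reference pressure of a gas. Quoted that way, the step has a 41.3 kcal/mol barrier in free energy (low modes after Grimme, 1 M) above the reactant at its lowest located minimum at ωB97M-V/def2-TZVP//B3LYP-D3(BJ)/def2-SVP in the gas phase.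

Finally the level of theory: keeping the structures of the saddle point and of the minima on both sides as B3LYP-D3(BJ)/def2-SVP gave them, the barrier in electronic energy above the reactant at its lowest located minimum in the gas phase is 36.7 kcal/mol at B3LYP-D3(BJ)/def2-SVP, 33.8 kcal/mol at B3LYP-D3(BJ)/6-31G(d), 39.9 kcal/mol at M06-2X/6-31G(d), 42.5 kcal/mol at ωB97X-D/def2-TZVP and 41.5 kcal/mol at ωB97M-V/def2-TZVP.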